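Student: Looking at `CC(C)O[C:9]1=[C:7](C(F)(F)F)[O:3][C:1](=[O:2])[C:6]1=[O:4]>>CC(C)O[C:9]([C:7](C(F)(F)F)=[O:3])=[C:6]=[O:4].[C-:1]#[O+:2]`, which bonds have to be made and which have to be broken?

Tutor: O3-C1 and C1-C6 are the two bonds that break, and no bond forms between atoms that are unbonded on the left. As drawn, from left to right, this step is a loss of carbon monoxide from a furan-2,3-dione to an alpha-oxoketene.

Take the left side. The reactant `CC(C)O[C:9]1=[C:7](C(F)(F)F)[O:3][C:1](=[O:2])[C:6]1=[O:4]` is one molecule, drawn with a five-membered ring. Its atoms run C9, C7, O3, C1, C6, and C6 is bonded back to C9. C9 and C7 share the ring's carbon-carbon double bond. C1 carries O2 as a carbonyl oxygen, and C6 carries O4 in the same way, with the two carbonyl carbons bonded to each other. An isopropoxy group stands on C9, joined through its oxygen, and a trifluoromethyl group stands on C7. None of the five ring atoms bears a hydrogen.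

The right side has two molecules. The small one, `[C-:1]#[O+:2]`, is carbon monoxide, made of C1 and O2. C1-O2 is drawn double on the left and triple on the right, with a formal negative charge on C1 and a formal positive charge on O2. The other, `CC(C)O[C:9]([C:7](C(F)(F)F)=[O:3])=[C:6]=[O:4]`, is an open chain. O3 now hangs from C7 alone, and C7-O3 rises to a double bond, a ketone carbonyl. C9-C7 drops to a single bond. C6-C9 rises to a double bond, which leaves C6 doubly bonded to both its neighbours, C9 and O4, as the ketene unit.

Both levels are run on one set of geometries, from B3LYP-D3(BJ)/def2-SVP; electronic energies in the gas phase are used throughout; by reaction energy is meant the difference between the separate, relaxed molecules of the two sides. From B3LYP/def2-SVP to B3LYP-D3(BJ)/def2-SVP this step's reaction energy goes from 23.4 kcal/mol to 26.0 kcal/mol: a shift of +2.6 kcal/mol. Within the class, over 350 counted steps, the shift has a median of +3.0 kcal/mol, eight of ten from +2.6 kcal/mol to +3.2 kcal/mol; this step is among those counted and lies at the lower end of that span. With a further step of this class in hand, its reaction energy at B3LYP/def2-SVP plus 3.0 kcal/mol stands for the one at B3LYP-D3(BJ)/def2-SVP, give or take 0.4 kcal/mol, as far as that span reaches from the median; such a margin covers the move from one level to the other and says nothing of the error left at the second. Worked on this step, 23.4 kcal/mol plus 3.0 kcal/mol makes 26.4 kcal/mol, where B3LYP-D3(BJ)/def2-SVP gives 26.0 kcal/mol; the difference, 0.4 kcal/mol, is inside the margin. With the geometries unchanged, a better level, ωB97M-V/def2-TZVP, gives this step a reaction energy of +18.6 kcal/mol.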